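`Fc1ccc(C[C:4]#[CH:7])cc1.C[B:9](Cl)[Cl:6]`

The question: how high is the barrier of this step at each level of theory, what reaction energy does each level give, and how far does each barrier lie from the one at the level of the geometry?

C4 and C7 are the two carbons of the triple bond. C7 is the terminal carbon and carries a hydrogen atom, while C4 carries a methylene group that links it to a benzene ring with fluorine in the para position. B9 carries a methyl group and two chlorine atoms, and one of these chlorine atoms is Cl6. As drawn, the step is `Fc1ccc(C[C:4]#[CH:7])cc1.C[B:9](Cl)[Cl:6]>>C[B:9](Cl)/[C:4](Cc1ccc(F)cc1)=[CH:7]\[Cl:6]`. As drawn, from left to right, this step is a haloboration of an alkyne, boron and the halogen adding to one side over four centres. C4-B9 forms and C7-Cl6 forms, while B9-Cl6 breaks. In the product as drawn, a double bond joins C4 and C7, and B9 keeps its methyl group and its other chlorine atom.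

The saddle point and the minima on both sides were optimised at B3LYP-D3(BJ)/def2-SVP, and every other level here is a single point on those geometries. What barrier does each of these levels give? What reaction energy? How large is each shift against the geometry's own level?

The level is B3LYP-D3(BJ)/def2-SVP in the gas phase, the energies are given in electronic energy and a barrier is counted from the separated molecules, unless something else is named. The starting value for this saddle point is a barrier of 14.7 kcal/mol in electronic energy above the separated molecules at B3LYP-D3(BJ)/def2-SVP in the gas phase. The opening single point gives a barrier of 17.8 kcal/mol in electronic energy above the separated molecules at M06-2X/6-31G(d)//B3LYP-D3(BJ)/def2-SVP in the gas phase. A change of basis set alone, on the same geometries, yields a barrier of 21.3 kcal/mol in electronic energy above the separated molecules at M06-2X/def2-TZVP//B3LYP-D3(BJ)/def2-SVP in the gas phase. Another functional on that same basis set comes to a barrier of 15.1 kcal/mol in electronic energy above the separated molecules at PBE0-D3(BJ)/def2-TZVP//B3LYP-D3(BJ)/def2-SVP in the gas phase. The final single point gives a barrier of 16.9 kcal/mol in electronic energy above the separated molecules at ωB97X-D/def2-SVP//B3LYP-D3(BJ)/def2-SVP in the gas phase.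

Now the reaction energies, in the same order. The geometry's own level gives a reaction energy of -18.7 kcal/mol in electronic energy between the separate, relaxed molecules of the two sides at B3LYP-D3(BJ)/def2-SVP in the gas phase. The opening single point yields a reaction energy of -18.1 kcal/mol in electronic energy between the separate, relaxed molecules of the two sides at M06-2X/6-31G(d)//B3LYP-D3(BJ)/def2-SVP in the gas phase. With the change of basis set comes a reaction energy of -13.7 kcal/mol in electronic energy between the separate, relaxed molecules of the two sides at M06-2X/def2-TZVP//B3LYP-D3(BJ)/def2-SVP in the gas phase. The next single point gives a reaction energy of -19.5 kcal/mol in electronic energy between the separate, relaxed molecules of the two sides at PBE0-D3(BJ)/def2-TZVP//B3LYP-D3(BJ)/def2-SVP in the gas phase. The final one arrives at a reaction energy of -18.4 kcal/mol in electronic energy between the separate, relaxed molecules of the two sides at ωB97X-D/def2-SVP//B3LYP-D3(BJ)/def2-SVP in the gas phase.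

That leaves the shifts of the barrier, taken level by level. For the opening single point, from B3LYP-D3(BJ)/def2-SVP to M06-2X/6-31G(d)//B3LYP-D3(BJ)/def2-SVP the barrier, counted from the separated molecules, rises by 3.1 kcal/mol; both barriers are in electronic energy in the gas phase. For the second, from B3LYP-D3(BJ)/def2-SVP to M06-2X/def2-TZVP//B3LYP-D3(BJ)/def2-SVP the barrier, counted from the separated molecules, rises by 6.6 kcal/mol; both barriers are in electronic energy in the gas phase. For the third, from B3LYP-D3(BJ)/def2-SVP to PBE0-D3(BJ)/def2-TZVP//B3LYP-D3(BJ)/def2-SVP the barrier, counted from the separated molecules, moves by 0.4 kcal/mol: the two values count as about the same; both barriers are in electronic energy in the gas phase. For the final single point, from B3LYP-D3(BJ)/def2-SVP to ωB97X-D/def2-SVP//B3LYP-D3(BJ)/def2-SVP the barrier, counted from the separated molecules, rises by 2.2 kcal/mol; both barriers are in electronic energy in the gas phase.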